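The question is what "the barrier" means for the step `COC(=O)[C:6]1=[CH:9][C:7](=O)[C:3]1(C)C>>COC(=O)[C:6]([CH:9]=[C:7]=O)=[C:3](C)C`, given that one saddle point can be quoted as several numbers, all of them correct.

The reactant is drawn with a four-membered ring. C3 carries two methyl groups, C6 carries the methyl ester group, C9 carries one hydrogen, and C7 is the carbonyl carbon of the ring. C6 and C9 share the ring double bond, and C7 and C3 are the two ring atoms joined by the single bond that goes. C7-C3 breaks, so the ring opens. C7-C9 rises to a double bond, C6-C3 rises to a double bond, and C9-C6 drops to a single bond. On the right, C3 still holds its two methyl groups and C6 still holds the ester group. One molecule goes in and one comes out, so there are no two partners to count from.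

As drawn, from left to right, this step is an electrocyclic ring opening of a cyclobutenone to a vinylketene.

How high is the climb to the saddle point? From which minimum is it counted? What do other levels of theory make of the same geometries, and what does a continuum medium do to the number? Where does the step end?

What follows is electronic energy at ωB97M-V/def2-TZVP on geometries from B3LYP-D3(BJ)/def2-SVP in the gas phase wherever nothing else is named, with each barrier counted from the reactant at its lowest located minimum. On that footing, the step has a barrier in electronic energy above the reactant at its lowest located minimum at ωB97M-V/def2-TZVP//B3LYP-D3(BJ)/def2-SVP in the gas phase that comes to 31.3 kcal/mol.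

A second starting point stands open, and for it the step has a barrier in electronic energy above the minimum at the reactant end of the path at ωB97M-V/def2-TZVP//B3LYP-D3(BJ)/def2-SVP in the gas phase that comes to 31.3 kcal/mol.

Next comes the level of theory. With the saddle point and the minima on both sides kept as optimised at B3LYP-D3(BJ)/def2-SVP, the barrier in electronic energy above the reactant at its lowest located minimum in the gas phase comes to 27.4 kcal/mol at B3LYP-D3(BJ)/def2-SVP, 31.0 kcal/mol at M06-2X/6-31G(d), 30.1 kcal/mol at M06-2X/def2-TZVP, 28.9 kcal/mol at PBE0-D3(BJ)/def2-TZVP and 31.3 kcal/mol at ωB97M-V/def2-TZVP. Each of the other levels can then be set against the geometry's own. In electronic energy in the gas phase, the change from B3LYP-D3(BJ)/def2-SVP to M06-2X/6-31G(d)//B3LYP-D3(BJ)/def2-SVP raises the barrier, counted from the reactant at its lowest located minimum, by 3.6 kcal/mol. In the same comparison, in electronic energy in the gas phase, the change from B3LYP-D3(BJ)/def2-SVP to M06-2X/def2-TZVP//B3LYP-D3(BJ)/def2-SVP raises the barrier, counted from the reactant at its lowest located minimum, by 2.7 kcal/mol. The third shift completes the set: in electronic energy in the gas phase, the change from B3LYP-D3(BJ)/def2-SVP to PBE0-D3(BJ)/def2-TZVP//B3LYP-D3(BJ)/def2-SVP raises the barrier, counted from the reactant at its lowest located minimum, by 1.5 kcal/mol.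

The medium comes last, with two solvents and two continuum models for each. Going from the gas phase to a conductor-like polarizable continuum model of acetonitrile at B3LYP-D3(BJ)/def2-SVP, in electronic energy, raises the barrier, counted from the reactant at its lowest located minimum, by 1.2 kcal/mol. Beside it, going from the gas phase to the SMD (solvation model based on density) continuum model of acetonitrile at B3LYP-D3(BJ)/def2-SVP, in electronic energy, raises the barrier, counted from the reactant at its lowest located minimum, by 1.4 kcal/mol. For the other solvent, going from the gas phase to a conductor-like polarizable continuum model of toluene at B3LYP-D3(BJ)/def2-SVP, in electronic energy, moves the barrier, counted from the reactant at its lowest located minimum, by 0.7 kcal/mol, which counts as about the same. With the second model, going from the gas phase to the SMD (solvation model based on density) continuum model of toluene at B3LYP-D3(BJ)/def2-SVP, in electronic energy, moves the barrier, counted from the reactant at its lowest located minimum, by 0.9 kcal/mol, which counts as about the same.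

That leaves where the step leads, the open chain drawn on the right. The opening has a reaction energy of -3.8 kcal/mol in electronic energy between the minima at the two ends of the path at B3LYP-D3(BJ)/def2-SVP in the gas phase. The step shows a reaction energy of -0.6 kcal/mol in electronic energy between the minima at the two ends of the path at ωB97M-V/def2-TZVP//B3LYP-D3(BJ)/def2-SVP in the gas phase.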